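`COC(=O)C1(C(=O)OC)CC[C:4](=[O+:5][O-:3])CC1`

Watch two bonds, C4-O3 and C4-O5, in this drawing: `COC(=O)C1(C(=O)OC)CC[C:4](=[O+:5][O-:3])CC1>>COC(=O)C1(C(=O)OC)CC[C:4]2(CC1)[O:5][O:3]2`. As drawn, from left to right, this step is a closure of a carbonyl oxide to a dioxirane. What do you have on the left? You have a neutral molecule built on a six-membered carbon ring. One ring carbon bears two methyl ester groups, and the ring carbon opposite it is C4, the carbon of the carbonyl oxide. Now read the three atoms C4, O5 and O3 as a chain. C4 is double-bonded to O5, the middle atom, which carries a positive formal charge. O5 is bonded to O3, the terminal atom, which carries a negative formal charge. What has to be made? C4-O3 forms, and this new bond joins the two ends of the chain. What has to be broken? In the drawing, no bond is lost outright: C4-O5 drops to a single bond. Now count the bonded atoms. C4 has three on the left and four on the right, and O3 has one on the left and two on the right. And the formal charges? The right side shows none on O5 or on O3. What do you have on the right, then? You have a neutral dioxirane: a three-membered ring of one carbon and two oxygens, whose carbon also belongs to the six-membered ring, which makes that carbon a spiro centre. In this class one molecule becomes another; geometries, harmonic frequencies and energies are all computed at B3LYP-D3(BJ)/def2-SVP in the gas phase; the two reaction energies told here are taken between the reactant and the product, each at its lowest located minimum, as the product side's energy less the reactant side's. This step's reaction energy is -21.0 kcal/mol in electronic energy and -20.2 kcal/mol with zero-point energy: a correction of +0.8 kcal/mol. Every vibration keeps some energy even at absolute zero, its zero-point energy, and the correction is the change of that energy; the number of molecules stays the same, so no free motion is traded for vibration: the correction comes from vibrations that have grown stiffer or softer. Leaving the class aside and counting all 17,607 computed steps in which one molecule becomes another, none larger than 26 non-hydrogen atoms, the corrections have their median at 0.0 kcal/mol; -0.9 kcal/mol to +1.9 kcal/mol holds four in five; without a class to go by, the rule by the count of molecules gives the estimate: the electronic reaction energy itself, with a margin of 1.9 kcal/mol. Counting this class alone, 32 steps give a median correction of +0.6 kcal/mol, four in five between +0.3 kcal/mol and +0.8 kcal/mol; the step told here stands at the upper end of that range. The class's rule gives a further step's reaction energy with zero-point energy as its electronic reaction energy plus 0.6 kcal/mol, and its margin is 0.3 kcal/mol, and at least four in five of the counted corrections lie that near the median; both margins are on the correction between the two kinds of energy, neither on the level's own error. This step by the count of molecules: -21.0 kcal/mol unchanged, against -20.2 kcal/mol from the calculation, a gap of 0.8 kcal/mol, inside the count's margin of 1.9 kcal/mol. The class's rule yields -21.0 kcal/mol plus 0.6 kcal/mol, that is -20.4 kcal/mol, and leaves 0.2 kcal/mol to the computed -20.2 kcal/mol: inside the class's margin of 0.3 kcal/mol; the nearer estimate is the class's.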